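Exam question: describe the course of the reaction `CC(C)[CH:5]=[O+:7][BH3-:9]>>CC(C)[CH2:5][O:7][BH2:9]` from the reactant end of its path to the product end.

Answer. On the left, C5 carries one hydrogen and an isopropyl group, and a double bond joins it to O7. O7 bears a formal positive charge and a single bond to B9. B9 bears a formal negative charge and three hydrogens, H9 among them. The branching carbon of the isopropyl group stands next to C5 and carries two methyl groups; it has no label, and none of its drawn bonds changes. On the right, C5 carries two hydrogens, the former H9 among them, beside the same isopropyl group, and a single bond joins it to O7. O7 and B9 carry no formal charge there, and B9 has two hydrogens. Neither structure holds a ring. Both sides hold the same atoms, and H9 is the one atom that migrates. Comparing the two sides, H9-C5 forms and B9-H9 breaks. C5-O7 drops to a single bond.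

The step drawn here, read from left to right, is a hydride shift from boron to carbon in the Lewis adduct of a borane and a carbonyl compound.

The path has a single stage. For the numbers that come, the level is B3LYP-D3(BJ)/def2-SVP in the gas phase and the energies are given in electronic energy, unless something else is named; a barrier is counted from the minimum at the reactant end of the path. Throughout, by bond order is meant the Wiberg bond order in the IAO basis.

The path runs from the reactant end, with H9 on B9, to the product end, with the former H9 on C5. Where does the transition state lie? The transition state lies at 3% of the stretch of the path in which the bonds change. How high does the path stand there? In the calculation the climb is a barrier in electronic energy above the minimum at the reactant end of the path at B3LYP-D3(BJ)/def2-SVP in the gas phase that comes to 15.5 kcal/mol. Beside it stands a barrier in electronic energy above the minimum at the reactant end of the path at ωB97M-V/def2-TZVP//B3LYP-D3(BJ)/def2-SVP in the gas phase that comes to 13.9 kcal/mol. What do the bond changes say about this transition state? Judged by how far the bond changes have come at the transition state, 6% on average (under 40% early, over 60% late), the transition state is early; the per cent of the stretch says where it lies on the way, which is another measure.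

The atom to follow now is H9, with its two neighbours C5 and B9. 24% into the stretch of the path in which the bonds change, the electronic energy at B3LYP-D3(BJ)/def2-SVP in the gas phase stands at 13.2 kcal/mol above the minimum at the reactant end of the path; H9-C5 is 1.78 Å long (bond order 0.20), B9-H9 is 1.29 Å long (0.69). Next in view are the same atoms, C5, H9 and B9. 76% into that stretch the energy stands at -11.8 kcal/mol; H9-C5 is 1.13 Å long (bond order 0.81), B9-H9 is 1.79 Å long (0.10).

At 76% of that stretch the path is not yet at its end: the energy there lies 26.3 kcal/mol above the minimum at the product end of the path. For the whole step the calculation finds a reaction energy of -38.1 kcal/mol in electronic energy between the minima at the two ends of the path at B3LYP-D3(BJ)/def2-SVP in the gas phase.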